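What could the forecaster see? Only the drawn structures, the list of bonds that change, and the method to be used. The reactant is `[H]/N=[C:9](/C)[C:6](=O)/[CH:1]=[CH:7]\C` and the product is `[H]/N=[C:9](/C)[CH:7](C)[CH:1]=[C:6]=O`. No energy and no geometry of the saddle point lay before it.

What do the structures themselves say? In the reactant C9, the imine carbon with its methyl group, is bonded to the carbonyl carbon C6. C6 is bonded to C1, and C1 is double-bonded to C7, which bears a methyl group. In the product C9 sits on C7 instead. C9-C7 forms and C6-C9 breaks. C6-C1 rises to a double bond, and C1-C7 drops to a single bond. The reacting atoms C9, C6, C1 and C7 make up a ring of four atoms at the transition state.

What height did the forecaster reason toward? The forecaster pictured C9 bridging C6 and C7 in a four-centre arrangement. It reasoned that such a shift of a carbon group should be costly, since the migrating carbon would have to overlap with both ends at once. The forecaster argued that the p orbital on C9 could be used for the shift and that the imine nitrogen could help to spread charge. It thought that the two methyl groups would stabilise C7 and C9 at the transition state. The forecaster concluded that the cost would come out below that of a plain alkyl shift.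

What geometry did it reason toward? The forecaster assumed that both changing bonds would be stretched partial bonds, with C9-C7 expected to be the longer of the two. The forecaster judged that the transition state would be central.

Whose numbers come next?

The RGD1 data set reports no path followed from this saddle point at a DFT level; it assigned the saddle point to this reaction with a trained classifier. The saddle point and the energies are the set's: electronic energies at B3LYP-D3/TZVP in the gas phase, each side as the set optimised it. Ours, at B3LYP-D3(BJ)/def2-SVP on the set's geometries, are the bond orders (Wiberg, IAO basis) and the IAO charges.

How does the saddle point look? The calculation gives C9-C7 at 2.07 Å and C6-C9 at 1.86 Å at the transition state. The bond orders there are a bond order of 0.43 for C9-C7 and a bond order of 0.52 for C6-C9. The two bonds inside the three-carbon unit show a bond order of 1.43 for C6-C1 and a bond order of 1.25 for C1-C7.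

How far have the changing bonds come? On the two that form and break: the two forming and breaking bonds have made 45% of their change in bond order on average. The calculation also gives a synchronicity of 0.98 at the transition state.

Where does the charge sit? The calculation puts 0.09 e on C9 at the transition state, 0.33 e on C6 and 0.01 e on C7.

How high is the climb? The calculation gives a barrier of 77.9 kcal/mol above the reactant. Between the two sides it gives a reaction energy of 3.5 kcal/mol. For the way back it gives a reverse barrier of 74.3 kcal/mol above the product.

What became of each item? On the position of the transition state: the blind forecast that the transition state would be central holds: the saddle point is central. On the forming bond: the blind forecast of 2.15 Å for C9-C7 at the transition state is 0.08 Å longer than the calculated value and counts as a hit. On the breaking bond: the forecast of 2.05 Å for C6-C9 is 0.19 Å longer than the calculated value. On the height: the blind forecast of 45.0 kcal/mol for the barrier lies 32.9 kcal/mol under the calculated value.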